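A: Look at `CC[NH:4][C:1](=O)[CH3:7]` as drawn. N4 carries an ethyl group and H4. C1 carries the carbonyl oxygen and the methyl carbon C7.

B: And on the other side stand `CCN=C=O` and `C`. Which bonds change?

A: N4-H4 breaks, C1-C7 breaks, and C7-H4 forms. In the drawn product N4-C1 rises to a double bond. The reacting atoms N4, C1, C7 and H4 make a ring of four atoms at the transition state.

B: What would one guess from the structures alone?

A: The forecaster reasoned that the methyl carbon should be a poor acceptor for the hydrogen. It reasoned that the partial bonds of the small ring would be bent. The forecaster argued that the stabilisation of the amide would have to be paid for before the cumulated double bonds could repay it. A very high barrier was therefore expected.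

B: And the hydrogen?

A: The forecaster thought that nitrogen would be stabilised as soon as its hydrogen leaves. It thought that C7 would take the hydrogen only once it had carbanion-like character. The old bond to hydrogen was expected to be further along than the new one, and the distance to C7 was expected to be the longer of the two.

The saddle point and the energies at ωB97X-D3/def2-TZVP are those of the data set of Grambow, Pattanaik and Green: electronic energies in the gas phase, each side as the set optimised it, the molecules of a side together as one complex. The set checked that the motion of the imaginary mode fits the bonds that change and reports no path followed down from the saddle point. Bond orders (Wiberg, IAO basis) and IAO charges are ours, at B3LYP-D3(BJ)/def2-SVP on the set's geometries, as is any energy named at that level.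

B: Where does H4 sit at the saddle point?

A: The optimised structure has 1.34 Å for C7-H4 and 1.34 Å for N4-H4 and 1.93 Å for C1-C7 at the transition state. For reference, the amide shows an N4-H4 distance of 1.00 Å in the reactant and a C1-C7 distance of 1.51 Å.

B: How did the two guessed distances do?

A: On the new bond, the blind forecast of 1.45 Å for C7-H4 at the transition state came out 0.11 Å too long, which counts as a hit. The forecast of 1.38 Å for N4-H4 came out 0.04 Å too long, which counts as a hit.

B: How far has each bond come in bond order?

A: For the hydrogen's two bonds: C7-H4 stands at 37% of its change in bond order, and N4-H4 stands at 61% of its change in bond order. For the carbon-carbon bond, C1-C7 stands at 55% of its change in bond order.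

B: Does that decide the question about the two bonds to hydrogen?

A: Concerning that pair, the blind forecast that N4-H4 would be further along than C7-H4 at the transition state has the numbers leaning in its favour: they put N4-H4 ahead in bond order, though the lead is not wide enough on every measure for a firm call.

B: And the saddle point as a whole?

A: On average the three forming and breaking bonds stand at 51% of their change in bond order at the transition state, and this is a central transition state.

B: Which motion belongs to it?

A: The frequency analysis yields a single imaginary frequency of 1826i cm-1.

B: Now the height.

A: The calculation finds an 86.2 kcal/mol barrier above the reactant. As to the height, the blind forecast of 76.0 kcal/mol for the barrier came out 10.2 kcal/mol too low.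

B: How do the two sides compare?

A: Between them lies a reaction energy of 14.2 kcal/mol.

B: And the way back?

A: The back reaction faces a 72.1 kcal/mol reverse barrier above the products' complex.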